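`Brc1ccc(/[CH:1]=[CH:5]\[O:7][CH2:4][CH:3]=[CH2:6])cc1`

An aryl group, a benzene ring with bromine para to its point of attachment, sits on C1 of `Brc1ccc(/[CH:1]=[CH:5]\[O:7][CH2:4][CH:3]=[CH2:6])cc1`, and C1 also carries one hydrogen. C1 is double-bonded to C5, which bears one hydrogen and the ether oxygen O7; the double bond is drawn with the aryl group and O7 on the same side. O7 is also bonded to the methylene carbon C4. C4 is bonded to C3, which carries one hydrogen and is double-bonded to C6, a methylene end. C1, C5, O7, C4, C3 and C6 are the reacting atoms, and the aryl group is the only group on them other than hydrogen. The bromine is bonded to a ring carbon and to none of the reacting atoms.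

In this reaction, C1-C6 forms and O7-C4 breaks. In the same step, C5-O7 rises to a double bond, C4-C3 rises to a double bond, C1-C5 drops to a single bond and C3-C6 drops to a single bond. At the transition state, C1, C5, O7, C4, C3 and C6 form a ring of six atoms, and this ring is a chair.

The product `Brc1ccc([C@H:1]([CH2:6][CH:3]=[CH2:4])[CH:5]=[O:7])cc1` is an aldehyde, and it is an isomer of the reactant: no atom enters or leaves. C5 is now the carbonyl carbon, with O7 as its oxygen, and it keeps its hydrogen. C1 now bears four different groups: the aryl group, its hydrogen, the aldehyde carbon C5 and the methylene carbon C6. It is a stereocentre, drawn with one configuration. The three-carbon chain is now attached through its other end: C6 is bonded to C1, and C3 is double-bonded to C4, the new methylene end. The bromine stays on its ring carbon.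

A card of this reaction's class is counted over 51 reactions that we have computed ourselves, each with a path that joins its two ends; each is, as drawn, a Claisen-type [3,3]-sigmatropic rearrangement of an allyl vinyl or allyl aryl ether, sulfide or amine; all of them are computed here along the path that passes through a chair-shaped saddle point, start from a 1-substituted allyl vinyl ether, and vary in the (Z) group on the end carbon of the vinyl part. The level is ωB97M-V/def2-TZVP//B3LYP-D3(BJ)/def2-SVP in the gas phase, the energies are electronic, and a barrier counts from the minimum at the reactant end of the path. Eight of ten barriers of the card lie between 29.6 kcal/mol and 32.0 kcal/mol; the median is 31.1 kcal/mol. How far such an estimate carries, the members show: left out in turn and given the median of the others, they are missed by 0.8 kcal/mol on the mean; for 94% of them the estimate lies within two kcal/mol. Made without this reaction, the estimate is 31.1 kcal/mol. The barrier from the calculation itself is 31.3 kcal/mol. Among the card's barriers this one lies inside the span that holds eight of ten. At 0.2 kcal/mol too low, the estimate's miss is smaller than the card's mean error of 0.8 kcal/mol. At the saddle point, for C1-C6 eight of ten of the card's reactions have 2.38 Å to 2.48 Å, the card estimates 2.42 Å, and the calculation gives 2.47 Å; for O7-C4 eight of ten of the card's reactions have 1.93 Å to 2.01 Å, the card estimates 1.98 Å, and the calculation gives 2.01 Å. As judged by how far its bonds have changed, the saddle point is central.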